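Student: How well can someone who sees only the drawn structures say how high the barrier of this hydrogen loss is, and what its transition state looks like?

Tutor: Let us begin with what the forecaster had in front of it. It saw the reactant `O=C1[CH2:4][O:3]CO1`, a five-membered ring, and the two products, `[H][H]` and `[O-]C1=[C:4]=[O+:3]CO1`. It was also told which bonds change: C4-H4a breaks, C4-H4b breaks, and H4a-H4b forms. Written with labels, the step is `O=C1OC[O:3][CH2:4]1>>[H][H].[O-]C1=[C:4]=[O+:3]CO1`. In the drawing C4 sits between the ring oxygen O3 and the carbonyl carbon of the ester group. Beyond this the forecaster knew only the method and the medium. It had no energy, no optimised geometry and no bond order to lean on.

From that starting point the forecaster reasoned that both hydrogen atoms leave one and the same carbon, so that C4 would remain as a divalent centre. It thought that the lone pair of O3 could feed the empty orbital on C4, and that the carbonyl group could take up the filled one. The forecaster argued that this twofold support should bring the barrier under what an unassisted fragmentation of a saturated carbon would cost. It pictured a tight ring of C4, H4a and H4b at the saddle point. The forecaster assumed that the carbon-hydrogen bonds would have to stretch considerably before the new bond between the hydrogens is well made. The hydrogen molecule should then be close to finished there, and the forecaster concluded that the transition state would look like the products.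

Now to the calculation, geometry first. The optimised saddle point has H4a-H4b at 0.90 Å at the transition state. The forecast of 0.95 Å for H4a-H4b is 0.05 Å longer than the calculated value and counts as a hit. The next distance to ask about belongs to the first of the departing hydrogens. Starting from C4-H4a at 1.11 Å at the reactant end of the path, the optimisation arrives at C4-H4a at 1.91 Å at the transition state. On that distance, the forecast of 1.55 Å for C4-H4a is 0.36 Å shorter than the calculated value. The two bonds from C4 to hydrogen can be set side by side: C4-H4b at the transition state, 1.35 Å, is shorter than C4-H4a, 1.91 Å.

How far have the bonds come? A word on terms: by bond order is meant the Wiberg bond order in the IAO basis, by charge the IAO charge, at B3LYP-D3(BJ)/def2-SVP. Counted that way, H4a-H4b has made 51% of its change in bond order at the transition state, and C4-H4a has made 62% of its change in bond order. For the remaining bond, C4-H4b has made 52% of its change in bond order. In addition, on average the three forming and breaking bonds stand at 55% of their change in bond order. As to where the saddle point lies on the path, the blind forecast that the transition state would be late does not hold: the transition state is central.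

That leaves the energy, and here a convention is needed: energies are given in electronic energy at ωB97M-V/def2-TZVP//B3LYP-D3(BJ)/def2-SVP in the gas phase, unless something else is named, and a barrier is counted from the minimum at the reactant end of the path. The climb from the reactant comes out as a barrier of 91.7 kcal/mol in electronic energy above the minimum at the reactant end of the path at ωB97M-V/def2-TZVP//B3LYP-D3(BJ)/def2-SVP in the gas phase. The blind forecast of 82.0 kcal/mol for the barrier in electronic energy above the minimum at the reactant end of the path at ωB97M-V/def2-TZVP//B3LYP-D3(BJ)/def2-SVP in the gas phase lies 9.7 kcal/mol under the calculated value.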